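What can be read off the drawing before any energy is asked for? In `C[N:4](CO)[O:6][CH:9](C)C` the nitrogen N4 carries a methyl group, a hydroxymethyl group and the oxygen O6. O6 in turn holds C9, the central carbon of an isopropyl group, with its two methyl groups and one hydrogen. In `C[N+:4](CO)([O-:6])[CH:9](C)C` the same C9 is bonded to N4, which now has four substituents and a formal positive charge, and O6 is left with N4 as its only neighbour and a formal negative charge. So C9-N4 forms and C9-O6 breaks, while N4 and O6 remain bonded to each other on both sides of the arrow. The isopropyl group moves from one atom to the atom next door.

A sceptic wants to know what a barrier for this step means before hearing one. From where is it counted, in which kind of energy, and on whose geometries? The convention is this: barriers are counted from the minimum at the reactant end of the path; unless something else is named they are given in electronic energy, in the gas phase, at B3LYP-D3(BJ)/def2-SVP. The saddle point and the minima on either side of it were optimised at that level, and the remaining levels are single points on those same structures.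

How high is the climb at the geometry's own level? The calculation finds a barrier in electronic energy above the minimum at the reactant end of the path at B3LYP-D3(BJ)/def2-SVP in the gas phase that comes to 70.8 kcal/mol. And where does the product end lie? The same treatment gives an 11.1 kcal/mol reaction energy in electronic energy between the minima at the two ends of the path at B3LYP-D3(BJ)/def2-SVP in the gas phase.

What does the number become with the dispersion term left out and the basis set kept? The single points yield a barrier in electronic energy above the minimum at the reactant end of the path at B3LYP/def2-SVP//B3LYP-D3(BJ)/def2-SVP in the gas phase that comes to 72.1 kcal/mol. Set against the starting level, going from B3LYP-D3(BJ)/def2-SVP to B3LYP/def2-SVP//B3LYP-D3(BJ)/def2-SVP, in electronic energy in the gas phase, raises the barrier, counted from the minimum at the reactant end of the path, by 1.3 kcal/mol. For the two ends of the path this level has a 13.6 kcal/mol reaction energy in electronic energy between the minima at the two ends of the path at B3LYP/def2-SVP//B3LYP-D3(BJ)/def2-SVP in the gas phase.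

What remains is the level that differs in both functional and basis set. Here the step comes out with a barrier in electronic energy above the minimum at the reactant end of the path at M06-2X/def2-TZVP//B3LYP-D3(BJ)/def2-SVP in the gas phase that comes to 74.5 kcal/mol, beside a 10.1 kcal/mol reaction energy in electronic energy between the minima at the two ends of the path at M06-2X/def2-TZVP//B3LYP-D3(BJ)/def2-SVP in the gas phase. As for the difference from the geometry's own level, going from B3LYP-D3(BJ)/def2-SVP to M06-2X/def2-TZVP//B3LYP-D3(BJ)/def2-SVP, in electronic energy in the gas phase, raises the barrier, counted from the minimum at the reactant end of the path, by 3.7 kcal/mol.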